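`CO/[CH:6]=[CH:1]/[CH2:3][SiH:8](C)C>>CO[C@@H:6]([CH:1]=[CH2:3])[SiH:8](C)C`

`CC(C)(C)/[CH:6]=[CH:1]/[CH2:3][SiH:8](C)C>>CC(C)(C)[C@H:6]([SiH:8](C)C)[CH:1]=[CH2:3]`

The pair shown is made of two reactions of a single class: from left to right as drawn, a 1,3-silyl shift of an allylsilane each time.

One group is changed from one reaction to the other: the methoxy member has a methoxy group on C6, joined through its oxygen, and the tert-butyl member has a tert-butyl group on C6, joined through its central carbon. On the left-hand side of each reaction stands an open chain of three carbons, C6, C1 and C3, with a double bond between C6 and C1 and with the silicon atom Si8 on the end carbon C3. On the right-hand side stands an isomer with a methylene end at C3 and, as drawn, a stereocentre at C6. In both reactions Si8-C6 forms and Si8-C3 breaks, C3-C1 rises to a double bond, and C1-C6 drops to a single bond. The changed group sits on C6 on both sides, directly on an atom whose bonds change: on the left-hand side it stands at the chain end opposite Si8, two bonds from C3; on the right-hand side it shares C6 with Si8.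

The reaction energies compared come from the single level B3LYP-D3(BJ)/def2-SVP, for the gas phase; both reaction energies are defined alike: the difference between the reactant and the product, each at its lowest located minimum, with the left-hand side subtracted; the four numbers rest on the structures optimised at B3LYP-D3(BJ)/def2-SVP, on which the harmonic frequencies are computed at the same level; lower means more negative or less positive, and a lower member is named only where the two differ by more than 1.0 kcal/mol; zero-point correction means adding, for each molecule, the energy that its harmonic vibrations keep at absolute zero.

The methoxy member's reaction energy in electronic energy amounts to 8.2 kcal/mol, the tert-butyl member's to 4.2 kcal/mol; the difference comes to 4.0 kcal/mol, and the lower value belongs to the tert-butyl member.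

In the zero-point-corrected energy the methoxy member shows a reaction energy of 7.5 kcal/mol, the tert-butyl member one of 4.5 kcal/mol; the two differ by 3.0 kcal/mol, with the tert-butyl member the lower.

The tert-butyl member's reaction energy less the methoxy member's equals the energy of an exchange on paper, in which the tert-butyl member's reaction runs forwards and the methoxy member's backwards.

The shifts from electronic energy to the zero-point-corrected energy are -0.7 kcal/mol (the methoxy member) and +0.3 kcal/mol (the tert-butyl member); the difference reads -4.0 kcal/mol in electronic energy and -3.0 kcal/mol in the zero-point-corrected energy and so changes by 1.0 kcal/mol.

In this class, where 241 pairs of 183 reactions are counted, a reaction energy shifts by 0.2 kcal/mol in the median, a difference by 0.2 kcal/mol (sizes only); eight in ten differences change by 0.3 kcal/mol at most; ranking is possible in electronic energy for 133 pairs: in the zero-point-corrected energy the ranking comes out the same in 120, opposite in none, too close to call in 13; that count includes this pair.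

For one more pair from the class, the difference in electronic energy is kept as the estimate in the zero-point-corrected energy, with 0.3 kcal/mol either way covering eight cases out of ten; the lower member stays the lower in 120 of 133 pairs that can be ranked; single reaction energies are shifted no more than differences in this class: 0.2 kcal/mol against 0.2 kcal/mol in the median; the accuracy of the harmonic treatment is not what these counts test.

The rule, applied to this pair, misses by 1.0 kcal/mol, outside the 0.3 kcal/mol allowed; the ranking is the same both times: the tert-butyl member lies lower in electronic energy and in the zero-point-corrected energy.

How often such an estimate holds was counted on some computed cases of the class; for further cases it may hold less often.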